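Question: how does the ring closure of `CC(=O)OCC(C)O` to `CC1(O)COC1(C)O` run along its path, where does the transition state lie, and how high is the barrier?

Start with the groups on the reacting atoms in `C[C:5](OC[CH:6](C)O)=[O:3]`. C5 is the carbonyl carbon of an ester: it bears a methyl group, the doubly bonded O3 and the alkoxy oxygen. That oxygen is joined through a methylene group to C6. C6 bears a methyl group, a hydroxyl group and the hydrogen H6. In `C[C:5]1([OH:3])OC[C:6]1(C)O` a ring of four atoms has closed, made of C5, the ether oxygen, the methylene carbon and C6. Two bonds form and one breaks. C6-C5 forms, O3-H6 forms, and C6-H6 breaks. C5-O3 drops to a single bond. The reacting atoms C5, C6, H6 and O3 form a ring of four atoms at the transition state.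

From the structures alone, a forecaster expected a very costly step. It reasoned that the small ring would have to close at a tight angle. It also reasoned that a hydrogen migrating across four centres could not bond well to both of its ends at once. The forecaster thought that H6 had no tendency to leave C6, and that the alkoxy group would make the ester carbonyl a poor acceptor for it. The forecaster judged that the product would lie above the reactant, so the transition state should be late. It expected C6-H6 to change before O3-H6, since the hydrogen would have to leave carbon before O3 could take it up. No intermediate was expected: the bonds should change in one stage.

Now the path, from the reactant end. Two conventions come beforehand: the level is B3LYP-D3(BJ)/def2-SVP in the gas phase and the energies are given in electronic energy, unless something else is named; a barrier is counted from the minimum at the reactant end of the path; and the bond orders are of Wiberg's kind, in the IAO basis. At the start of the stretch the thing to look at is where H6 stands between C6 and O3 and how wide the gap between C6 and C5 is: 1% into the stretch of the path in which the bonds change, the electronic energy at B3LYP-D3(BJ)/def2-SVP in the gas phase stands at 38.6 kcal/mol above the minimum at the reactant end of the path; C6-C5 is 2.28 Å long (bond order 0.03), O3-H6 is 1.93 Å long (0.00), C6-H6 is 1.08 Å long (0.81).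

Next comes the position of the top. In the calculation, the transition state lies at 63% of the stretch of the path in which the bonds change. There the hydrogen sits between its two partners: 63% into the stretch of the path in which the bonds change, the electronic energy at B3LYP-D3(BJ)/def2-SVP in the gas phase stands at 92.5 kcal/mol above the minimum at the reactant end of the path; C6-C5 is 1.99 Å long (bond order 0.39), O3-H6 is 1.29 Å long (0.29), C6-H6 is 1.58 Å long (0.18). On the position of the saddle point, the blind forecast that the transition state would be late does not hold: judged by how far the bond changes have come, the transition state is central.

The height of that point is the answer to the last part of the question. The path itself has a barrier of 92.5 kcal/mol in electronic energy above the minimum at the reactant end of the path at B3LYP-D3(BJ)/def2-SVP in the gas phase. A single-point energy on the same geometries yields a barrier of 92.4 kcal/mol in electronic energy above the minimum at the reactant end of the path at ωB97M-V/def2-TZVP//B3LYP-D3(BJ)/def2-SVP in the gas phase. The blind forecast of 75.0 kcal/mol for the barrier in electronic energy above the minimum at the reactant end of the path at B3LYP-D3(BJ)/def2-SVP in the gas phase was 17.5 kcal/mol too low.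

Beyond the top, look at whether H6 has arrived on O3 and at the length of the ring bond: 93% into the stretch of the path in which the bonds change, the electronic energy at B3LYP-D3(BJ)/def2-SVP in the gas phase stands at 54.9 kcal/mol above the minimum at the reactant end of the path; C6-C5 is 1.92 Å long (bond order 0.76), O3-H6 is 0.97 Å long (0.81), C6-H6 is 2.14 Å long (0.00).

What remains is how the bond changes are spread over the path. For each bond the calculation marks the midpoint of its change: C6-H6 reaches half of its change at 47% of the stretch of the path in which the bonds change, C6-C5 reaches half of its change at 66% of that stretch, and O3-H6 reaches half of its change at 68% of that stretch. As for the number of stages, the blind forecast that the path would run in one stage holds: along the path the bonds change in one stage. Turning to the sequence of the two bonds to hydrogen: the forecast that C6-H6 would change before O3-H6 along the path has the numbers leaning in its favour: they put C6-H6 ahead, though not by enough on every measure for a firm call.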